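Before any energy is quoted for this step, it pays to ask what the drawn structures alone commit us to. The reactant is `[H]/N=[CH:2]\[C@H:6](C)C/[C:7](N)=[N:4]/N`. C2 is an imine carbon that carries one hydrogen and is attached to C6. C6 is a stereocentre with a methyl group, and a methylene group links it to C7. C7 bears an amino group and is doubly bonded to N4, which in turn carries a second amino group. The product is `[H]/N=[CH:2]\[N:4](N)[C@:7]1(N)C[C@H:6]1C`.

What has to change between the two drawings? C6-C2 breaks, and the imine carbon is handed to nitrogen: C2-N4 forms. C6-C7 forms as well, and with the methylene group already joining these two carbons a cyclopropane ring closes in the product. C7-N4 drops to a single bond. At the saddle point the reacting atoms C2, C6, C7 and N4 form a ring of four atoms.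

What must be known before a barrier means anything? The convention, for one: barriers are counted from the minimum at the reactant end of the path; unless something else is named they are given in electronic energy, in the gas phase, at B3LYP-D3(BJ)/def2-SVP. The saddle point and the minima on both sides of it were optimised at B3LYP-D3(BJ)/def2-SVP, and every other level enters as a single point on those geometries.

How high is the climb at the geometry's own level? The calculation finds a barrier of 72.7 kcal/mol in electronic energy above the minimum at the reactant end of the path at B3LYP-D3(BJ)/def2-SVP in the gas phase. What does the same saddle point cost once the level is changed? The second level in the series yields a barrier of 74.5 kcal/mol in electronic energy above the minimum at the reactant end of the path at B3LYP/def2-SVP//B3LYP-D3(BJ)/def2-SVP in the gas phase. Next in the series comes a barrier of 79.5 kcal/mol in electronic energy above the minimum at the reactant end of the path at M06-2X/def2-TZVP//B3LYP-D3(BJ)/def2-SVP in the gas phase. The remaining level returns a barrier of 80.1 kcal/mol in electronic energy above the minimum at the reactant end of the path at ωB97M-V/def2-TZVP//B3LYP-D3(BJ)/def2-SVP in the gas phase.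

Where does the product end of the path lie? For the geometry's own level the computed result is a 21.5 kcal/mol reaction energy in electronic energy between the minima at the two ends of the path at B3LYP-D3(BJ)/def2-SVP in the gas phase. The second level in the series has a 21.5 kcal/mol reaction energy in electronic energy between the minima at the two ends of the path at B3LYP/def2-SVP//B3LYP-D3(BJ)/def2-SVP in the gas phase. Then there is a 19.2 kcal/mol reaction energy in electronic energy between the minima at the two ends of the path at M06-2X/def2-TZVP//B3LYP-D3(BJ)/def2-SVP in the gas phase. Finally one obtains a 21.3 kcal/mol reaction energy in electronic energy between the minima at the two ends of the path at ωB97M-V/def2-TZVP//B3LYP-D3(BJ)/def2-SVP in the gas phase.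

How large is the difference that a reader of one quoted barrier has to keep in mind? Taking the levels in the same order, going from B3LYP-D3(BJ)/def2-SVP to B3LYP/def2-SVP//B3LYP-D3(BJ)/def2-SVP, in electronic energy in the gas phase, raises the barrier, counted from the minimum at the reactant end of the path, by 1.7 kcal/mol. Going from B3LYP-D3(BJ)/def2-SVP to M06-2X/def2-TZVP//B3LYP-D3(BJ)/def2-SVP, in electronic energy in the gas phase, raises the barrier, counted from the minimum at the reactant end of the path, by 6.8 kcal/mol. Going from B3LYP-D3(BJ)/def2-SVP to ωB97M-V/def2-TZVP//B3LYP-D3(BJ)/def2-SVP, in electronic energy in the gas phase, raises the barrier, counted from the minimum at the reactant end of the path, by 7.4 kcal/mol.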